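In the reactant `CC(C)[C:3]1=[C:8](C)[CH2:4]N(C)[CH2:7]1`, the ring carbons C4 and C7 hold the named hydrogens H4 and H7, and both carbons are bonded to the ring nitrogen, which bears a methyl group. C4 is bonded to C8, which bears a methyl group. C7 is bonded to C3, which bears an isopropyl group. C3 and C8 share the ring double bond.

The reaction as drawn is `CC(C)[C:3]1=[C:8](C)[CH2:4]N(C)[CH2:7]1>>CC(C)[c:3]1[c:8](C)[cH:4]n(C)[cH:7]1.[H][H]`. As drawn, from left to right, this step is a loss of dihydrogen from a five-membered ring (a 1,4-elimination across the ring). The bond H7-H4 forms, and the bonds H7-C7 and C4-H4 break. C7-C3 and C8-C4 gain double-bond character, and C3-C8 drops to a single bond.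

The forecaster reasoned that H4 and H7 lay far apart in the reactant. It expected both bonds to hydrogen to be heavily stretched at the saddle point. It thought that the gain from the new aromatic ring should arrive only late on the path. It judged that the methyl and isopropyl groups on the double bond would alter the barrier only slightly. It reasoned that the nitrogen should help somewhat because C4 and C7 stood next to it. The forecaster argued that the new aromatic ring should drive the whole step. It expected this gain to be partly paid back by trading two bonds to hydrogen for one dihydrogen molecule and one new pi bond. The electronic energy should then end below its starting value.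

Unless something else is named, an energy here is an electronic energy at ωB97M-V/def2-TZVP on geometries from B3LYP-D3(BJ)/def2-SVP in the gas phase and a barrier is counted from the reactant at its lowest located minimum. The saddle point stands at a barrier of 48.9 kcal/mol above the reactant at its lowest located minimum, in electronic energy at ωB97M-V/def2-TZVP//B3LYP-D3(BJ)/def2-SVP in the gas phase. For this quantity, the blind forecast of 43.0 kcal/mol for the barrier in electronic energy above the reactant at its lowest located minimum at ωB97M-V/def2-TZVP//B3LYP-D3(BJ)/def2-SVP in the gas phase turned out 5.9 kcal/mol too low.

The other kinds of energy follow in turn. Zero-point energy gives a barrier of 44.2 kcal/mol above the reactant at its lowest located minimum, in electronic energy with zero-point energy at ωB97M-V/def2-TZVP//B3LYP-D3(BJ)/def2-SVP in the gas phase. The enthalpy of activation is the enthalpy of the saddle point minus that of the reactant, each being the electronic energy plus zero-point energy, thermal energy and a pressure-volume term. Its value here is a barrier of 43.9 kcal/mol above the reactant at its lowest located minimum, in enthalpy at ωB97M-V/def2-TZVP//B3LYP-D3(BJ)/def2-SVP in the gas phase. At B3LYP-D3(BJ)/def2-SVP in the gas phase, enthalpy in place of electronic energy lowers the barrier, counted from the reactant at its lowest located minimum, by 5.0 kcal/mol. Free energy comes next, with a barrier of 44.3 kcal/mol above the reactant at its lowest located minimum, in free energy (harmonic, 1 atm) at ωB97M-V/def2-TZVP//B3LYP-D3(BJ)/def2-SVP in the gas phase. At B3LYP-D3(BJ)/def2-SVP in the gas phase, free energy (harmonic, 1 atm) in place of electronic energy lowers the barrier, counted from the reactant at its lowest located minimum, by 4.6 kcal/mol. The treatment of low modes gives a barrier of 44.4 kcal/mol above the reactant at its lowest located minimum, in free energy (low modes after Grimme, 1 atm) at ωB97M-V/def2-TZVP//B3LYP-D3(BJ)/def2-SVP in the gas phase. The standard state comes last. The harmonic treatment gives a barrier of 44.3 kcal/mol above the reactant at its lowest located minimum, in free energy (harmonic, 1 M) at ωB97M-V/def2-TZVP//B3LYP-D3(BJ)/def2-SVP in the gas phase. The low-mode treatment gives a barrier of 44.4 kcal/mol above the reactant at its lowest located minimum, in free energy (low modes after Grimme, 1 M) at ωB97M-V/def2-TZVP//B3LYP-D3(BJ)/def2-SVP in the gas phase.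

The path itself offers a starting point of its own, and counting from there gives a barrier of 48.9 kcal/mol above the minimum at the reactant end of the path, in electronic energy at ωB97M-V/def2-TZVP//B3LYP-D3(BJ)/def2-SVP in the gas phase.

The step leads to the aromatic ring and dihydrogen. The path closes with a 7.0 kcal/mol reaction energy between the minima at the two ends of the path, in electronic energy at ωB97M-V/def2-TZVP//B3LYP-D3(BJ)/def2-SVP in the gas phase. The geometry level gives a 5.1 kcal/mol reaction energy between the minima at the two ends of the path, in electronic energy at B3LYP-D3(BJ)/def2-SVP in the gas phase. The products give an 8.7 kcal/mol reaction energy between the separate, relaxed molecules of the two sides, in electronic energy at ωB97M-V/def2-TZVP//B3LYP-D3(BJ)/def2-SVP in the gas phase. The blind forecast of -5.0 kcal/mol for the reaction energy in electronic energy between the separate, relaxed molecules of the two sides at ωB97M-V/def2-TZVP//B3LYP-D3(BJ)/def2-SVP in the gas phase turned out 13.7 kcal/mol too low.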